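Six atoms make up the ring in which the bonds change at the saddle point of `Cl[C:7]([CH:5]=[CH2:3])=[CH2:2].CC/[CH:4]=[N:1]/C>>CC[C@@H:4]1[CH2:3][CH:5]=[C:7](Cl)[CH2:2][N:1]1C`: C2, C7, C5 and C3 from the diene `[CH2:3]=[CH:5][C:7](=[CH2:2])Cl`, C4 and N1 from the heterodienophile `CC/[CH:4]=[N:1]/C`. The step drawn here, read from left to right, is a hetero-Diels-Alder reaction of a diene with a heterodienophile. The diene carries chlorine on C7; the heterodienophile carries an ethyl group on C4 and a methyl group on N1. Two bonds form, C3-C4 and C2-N1, and they join the two ends of the diene to the two ends of the carbon-nitrogen double bond. C4-N1 drops to a single bond. C3-C5 and C7-C2 drop to single bonds, and C5-C7 rises to a double bond. The product, `CC[C@@H]1CC=C(Cl)CN1C`, is a six-membered ring with chlorine on its carbon-carbon double bond and ethyl on a ring carbon next to nitrogen. The saddle point between the two sides is exo, with ethyl as the reference group.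

The saddle point and the minima on both sides were optimised at B3LYP-D3(BJ)/def2-SVP; each other level named below is a single point on those geometries. How high is the barrier at each level? What reaction energy comes with each? How far does each single point stand from the level of the geometries? The level is B3LYP-D3(BJ)/def2-SVP in the gas phase, the energies are given in electronic energy and a barrier is counted from the separated molecules, unless something else is named. The climb to the saddle point starts with an 18.2 kcal/mol barrier at B3LYP-D3(BJ)/def2-SVP in the gas phase, in electronic energy, above the separated molecules. The next level in the series, with a different basis set, yields a 17.9 kcal/mol barrier at B3LYP-D3(BJ)/6-31G(d)//B3LYP-D3(BJ)/def2-SVP in the gas phase, in electronic energy, above the separated molecules. The remaining level yields a 24.5 kcal/mol barrier at ωB97X-D/def2-TZVP//B3LYP-D3(BJ)/def2-SVP in the gas phase, in electronic energy, above the separated molecules.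

Now the reaction energies, taken in the same order of levels. For the overall step to the ring, the calculation has a reaction energy of -33.7 kcal/mol at B3LYP-D3(BJ)/def2-SVP in the gas phase, in electronic energy, between the separate, relaxed molecules of the two sides. The next level in the series yields a reaction energy of -33.2 kcal/mol at B3LYP-D3(BJ)/6-31G(d)//B3LYP-D3(BJ)/def2-SVP in the gas phase, in electronic energy, between the separate, relaxed molecules of the two sides, and the remaining level yields a reaction energy of -33.8 kcal/mol at ωB97X-D/def2-TZVP//B3LYP-D3(BJ)/def2-SVP in the gas phase, in electronic energy, between the separate, relaxed molecules of the two sides.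

What separates each single-point barrier from the barrier at the level of the geometries? From B3LYP-D3(BJ)/def2-SVP to B3LYP-D3(BJ)/6-31G(d)//B3LYP-D3(BJ)/def2-SVP the barrier, counted from the separated molecules, moves by 0.3 kcal/mol: the two values count as about the same; both barriers are in electronic energy in the gas phase. For the remaining level, from B3LYP-D3(BJ)/def2-SVP to ωB97X-D/def2-TZVP//B3LYP-D3(BJ)/def2-SVP the barrier, counted from the separated molecules, rises by 6.3 kcal/mol; both barriers are in electronic energy in the gas phase.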